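`Br[C:5]([CH:9]=[CH2:6])=[CH2:8].COC(=O)[C:2](Cl)=[CH2:4]`

Student: When somebody asks me for the barrier of this cycloaddition, which number do I give?

Tutor: Start with the bonds. C6-C4 forms and C8-C2 forms; these are the two new bonds of the step. Within the diene `Br[C:5]([CH:9]=[CH2:6])=[CH2:8]`, C6-C9 drops to a single bond, C5-C8 drops to a single bond, and C9-C5 rises to a double bond. Within the alkene `COC(=O)[C:2](Cl)=[CH2:4]`, C4-C2 drops to a single bond. C5 carries the bromine. C2 carries both the chlorine and the ester group, and it ends up as the stereocentre of the cyclohexene `COC(=O)[C@@]1(Cl)CCC=C(Br)C1`. At the saddle point the reacting atoms form a ring of six atoms, the diene is s-cis, and the approach is exo.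

So much can be read from the drawings. What stays open is the height of that saddle point. How high is it, and does the answer stay the same when another level of theory evaluates the same geometries?

A number needs a convention, so let me fix one: energies are given in electronic energy at ωB97M-V/def2-TZVP//B3LYP-D3(BJ)/def2-SVP in the gas phase, unless something else is named, and a barrier is counted from the separated molecules. Under that convention the calculation gives an 18.2 kcal/mol barrier in electronic energy above the separated molecules at ωB97M-V/def2-TZVP//B3LYP-D3(BJ)/def2-SVP in the gas phase.

Now leave every atom where it is and change only the level. Side by side, keeping the structures of the saddle point and of the minima on both sides as B3LYP-D3(BJ)/def2-SVP gave them, the barrier in electronic energy above the separated molecules in the gas phase is 11.0 kcal/mol at B3LYP-D3(BJ)/def2-SVP, 21.3 kcal/mol at B3LYP/6-31G(d), 9.4 kcal/mol at PBE0-D3(BJ)/def2-SVP, 12.3 kcal/mol at PBE0-D3(BJ)/def2-TZVP and 18.2 kcal/mol at ωB97M-V/def2-TZVP. One saddle point, then, and five correct ways of quoting it.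

It also helps to see each of the others against the level that produced the geometries. To begin with the same functional in its other form, set against B3LYP-D3(BJ)/def2-SVP, B3LYP/6-31G(d)//B3LYP-D3(BJ)/def2-SVP raises the barrier, counted from the separated molecules, by 10.3 kcal/mol, both in electronic energy in the gas phase (this shift includes the effect of dropping the dispersion correction). With the second functional in the same basis, set against B3LYP-D3(BJ)/def2-SVP, PBE0-D3(BJ)/def2-SVP//B3LYP-D3(BJ)/def2-SVP lowers the barrier, counted from the separated molecules, by 1.6 kcal/mol, both in electronic energy in the gas phase. And with that functional in its other basis, set against B3LYP-D3(BJ)/def2-SVP, PBE0-D3(BJ)/def2-TZVP//B3LYP-D3(BJ)/def2-SVP raises the barrier, counted from the separated molecules, by 1.2 kcal/mol, both in electronic energy in the gas phase.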